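`COc1ccc(CC[C:3](CC/C=C/c2ccccc2)=[O:5])cc1.[IrH+:7]<-1<-2<-3<-4<-5(<-[cH]6[cH]1[cH-]2[cH]3[cH]46)[N:6](CC[NH2:4]5)S(=O)(C)=O`

On both sides of this step the methoxy-bearing benzene ring, the saturated tether that joins it to C3, the other chain on C3 with its alkene and phenyl group, and the carbon ring held on Ir7 all stay as drawn, and the sulfonyl group stays on N6. The step reads as follows: `COc1ccc(CC[C:3](CC/C=C/c2ccccc2)=[O:5])cc1.[IrH+:7]<-1<-2<-3<-4<-5(<-[cH]6[cH]1[cH-]2[cH]3[cH]46)[N:6](CC[NH2:4]5)S(=O)(C)=O>>COc1ccc(CC[C@@H:3](CC/C=C/c2ccccc2)[OH:5])cc1.[Ir+:7]<-1<-2<-3<-45(<-[cH]6[cH]1[cH]2[cH]3[cH-]46)[N:6](S(=O)(=O)C)CC[NH:4]5`

The step is the reduction of a carbonyl group by an iridium hydride and the amine bound beside it. Arrows in the drawing mark atoms through which ligands lend electrons to the metal, and arrows from neighbouring carbons stand together for one side-on hold. Both energies and geometries are those of OrbMol v2, a neural network potential. On the left of the step, Ir7 carries H7 as a hydride and N4 carries H4, while C3 is the carbon of a ketone and O5 is its oxygen. A saturated carbon bridge joins N4 to N6, and the two nitrogens with Ir7 close a ring. The ligands on Ir7 at the start include cyclopentadienyl and a mesylated ethylenediamine. The whole is neutral, as the charges drawn on the metal and on its ring cancel. At the start and at the end the two drawn molecules form a single complex. By the drawing, C3-H7 and O5-H4 form, and Ir7-H7 and N4-H4 break. The ketone at C3 becomes a secondary alcohol, with a single configuration drawn at the new stereocentre, and the metal fragment on the right holds N4 and N6 beside its carbon ring.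

The drawing leaves several matters open. Do H7 and H4 travel together, or does one lead the other? What becomes of the link between O5 and C3 on the way? How do the links from Ir7 to its nitrogens respond?

Ir7-H7 is 1.58 Å before the step and 1.78 Å in the transition structure. Before the step N4-H4 is 1.02 Å, at the saddle point 1.25 Å. At the transition state C3-H7 is 1.28 Å, after the step 1.10 Å. O5-H4 is 0.97 Å after the step. The hydride still bridges metal and carbon at the saddle point, nearer to carbon, while the proton is on the move. No length is given for O5-H4 in the transition structure, where the method is less certain. The angle Ir7-H7-C3 is 149° at the transition state. At the transition state O5-C3 measures 1.33 Å; it is 1.22 Å before the step and 1.43 Å after the step. Ir7-N4 stands at 2.08 Å in the transition state, against 2.14 Å before the step and 1.92 Å after the step. Ir7-N6 moves from 2.13 Å through 2.08 Å at the saddle to 2.03 Å.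

What does the passage cost in energy, and where does the final form sit against the start? OrbMol v2 aims to copy ωB97M-V/def2-TZVPD; a small network taught at that level on like steps corrected its electronic energies. Zero-point energy is left out of the electronic energies, and a hydrogen moves in this step. Numbers mean gas-phase electronic energy, measured from the starting minimum. The path passes over a saddle point 27.9 kcal/mol above the start. The barrier counts from a single conformer and arrangement of the partners, and a lower one is not ruled out. Counted from the start, the final form is 14.1 kcal/mol higher. The final form faces a return barrier of 13.8 kcal/mol. This is one step of the cycle, from a complex taken as formed.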